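I start with the step as drawn: `CC(=O)OC[C:4](C)(C)[C:7](=[O:6])[N-:9][Cl:8]>>CC(=O)OC[C:4](C)(C)[N:9]=[C:7]=[O:6].[Cl-:8]`. Three bonds are at stake. C4-N9 forms. C4-C7 breaks. N9-Cl8 breaks. I check the neighbours to be sure. N9 starts out bonded to C7 and Cl8, and it carries the negative charge. It ends up bonded to C4 and C7. C7 starts out with three neighbours, C4, N9 and O6, and ends up with two, N9 and O6. C7-N9 rises to a double bond. C4 keeps its two methyl groups and its methylene, and that methylene still carries the ester group. The ester group stands outside the bonds I just named. Cl8 leaves as a free anion, so the negative charge goes with it. The step drawn here, read from left to right, is a Hofmann rearrangement of an N-haloamide anion to an isocyanate and a halide ion.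

Now I have my questions. How high is the saddle point of this change? From which point do I count it? What becomes of that number when the same geometries meet other levels? Where does the step land?

I fix my terms here: the setting, unless another is named: electronic energy, ωB97M-V/def2-TZVP//B3LYP-D3(BJ)/ma-def2-SVP (with p functions on hydrogen), a conductor-like polarizable continuum model of water, with a barrier measured from the reactant at its lowest located minimum; the geometries were optimised in that medium too. On those terms, the calculation finds a barrier that comes to 22.3 kcal/mol above the reactant at its lowest located minimum, in electronic energy at ωB97M-V/def2-TZVP//B3LYP-D3(BJ)/ma-def2-SVP (with p functions on hydrogen) in a conductor-like polarizable continuum model of water.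

Next I take the starting point. The path has a minimum of its own at the reactant end. Counting from that minimum, I get a barrier that comes to 22.3 kcal/mol above the minimum at the reactant end of the path, in electronic energy at ωB97M-V/def2-TZVP//B3LYP-D3(BJ)/ma-def2-SVP (with p functions on hydrogen) in a conductor-like polarizable continuum model of water.

Now the level. I hold the structures still and change only the method applied to them. The barrier in electronic energy above the reactant at its lowest located minimum in a conductor-like polarizable continuum model of water, always with the saddle point and the minima on both sides as optimised at B3LYP-D3(BJ)/ma-def2-SVP (with p functions on hydrogen), comes to 14.6 kcal/mol at B3LYP-D3(BJ)/ma-def2-SVP (with p functions on hydrogen), 15.7 kcal/mol at B3LYP-D3(BJ)/def2-TZVP, 22.4 kcal/mol at M06-2X/def2-TZVP, 20.0 kcal/mol at PBE0-D3(BJ)/def2-TZVP and 22.3 kcal/mol at ωB97M-V/def2-TZVP.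

That leaves the landing. The step has a reaction energy of -49.1 kcal/mol between the minima at the two ends of the path, in electronic energy at B3LYP-D3(BJ)/ma-def2-SVP (with p functions on hydrogen) in a conductor-like polarizable continuum model of water. It also has a reaction energy of -41.6 kcal/mol between the minima at the two ends of the path, in electronic energy at ωB97M-V/def2-TZVP//B3LYP-D3(BJ)/ma-def2-SVP (with p functions on hydrogen) in a conductor-like polarizable continuum model of water.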